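Notes to self on this step, as drawn: `c1csc(/[CH:7]=[CH:4]/[CH:1]=[CH2:9])c1.O=C(C(F)(F)F)[CH:8]=[CH2:2]>>O=C(C(F)(F)F)[C@H:8]1[C@H:7](c2cccs2)[CH:4]=[CH:1][CH2:9][CH2:2]1`.

The forecaster thought the thienyl group at the C7 end of the diene would raise its occupied frontier orbital and put the largest coefficient on the remote terminus C9. As drawn, from left to right, this step is a Diels-Alder reaction. Partner A is `[CH2:9]=[CH:1]/[CH:4]=[CH:7]/c1cccs1`, which bears C1, C4, C7 and C9, and partner B is `[CH2:2]=[CH:8]C(=O)C(F)(F)F`, which bears C2 and C8.

Reading the drawing: C7 carries the thienyl ring, C8 carries the trifluoroacetyl group, and C9 and C2 are the two methylene ends. C4 and C1 are the inner carbons of the diene, and C2 is the beta carbon of the enone. C9-C2 and C7-C8 are the two new bonds, so a ring of six carbons closes. C1-C4 rises to a double bond, while C9-C1, C4-C7 and C2-C8 each drop to a single bond.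

Now the rest of the forecast, before any number. The forecaster reasoned that the trifluoroacetyl group would act as a strong acceptor. It reasoned that this group would lower the empty frontier orbital of the enone and concentrate it on C2. The forecaster judged that the two polarities would reinforce each other for the pairing of C9 with C2. It concluded that the step would be strongly asynchronous. The forecaster expected a short C9-C2 distance and a long C7-C8 separation between the two substituted carbons. The forecaster argued that a well-matched pair and a very potent dienophile would give a low barrier. It also expected both partners to stay close to their reactant geometries at the transition state, and that should make the transition state early.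

On to the calculation, geometry before energy. The saddle point is the exo one, with the trifluoroacetyl carbonyl group s-cis to the C2-C8 double bond, and the reacting atoms form a ring of six atoms there. Its vibrational signature is a single imaginary frequency of 436i cm-1. Start with the bond between the two methylene ends, where the optimised structure has a C9-C2 distance of 2.02 Å at the transition state. The forecast of 2.08 Å for C9-C2 is 0.06 Å longer than the calculated value and counts as a hit. Then comes the bond between the two substituted carbons, and the same structure shows a C7-C8 distance of 2.83 Å. The forecast of 2.75 Å for C7-C8 is 0.08 Å shorter than the calculated value and counts as a hit. For reference, the finished ring has a C9-C2 distance of 1.53 Å at the product end of the path and a C7-C8 distance of 1.55 Å. Of the stretching of the two forming bonds in the imaginary mode, C9-C2 makes up 94%.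

Next question: how far have the bonds come? The charges are IAO charges and the bond orders are of Wiberg's kind, in the IAO basis, at B3LYP-D3(BJ)/def2-SVP. For the two new bonds the saddle point carries a C9-C2 bond order of 0.48 at the transition state and a C7-C8 bond order of 0.13. Along the old diene chain the structure has a C1-C4 bond order of 1.37, a C9-C1 bond order of 1.42 and a C4-C7 bond order of 1.50. On the enone side there is a C2-C8 bond order of 1.41. Put as progress, C9-C2 has made 46% of its change in bond order, and C7-C8 has made 13% of its change in bond order. On average the two forming bonds stand at 30% of their change in bond order. The blind forecast that the transition state would be early holds: the transition state is early. As for the sequence, along the path C7-C8 lags behind C9-C2. On the shape of the path, the path runs in two stages through a single transition state, with no minimum between them.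

Then charge across the pair. Partner A has given up 0.22 e of charge at the transition state, and partner B has taken up 0.22 e of charge at the transition state. Looking at single atoms, C9 carries a charge of -0.29 e on C9 at the reactant end of the path and then a charge of -0.25 e on C9 at the transition state. At C8 the same comparison gives a charge of -0.20 e on C8 at the reactant end of the path and then a charge of -0.24 e on C8 at the transition state.

Energies now. The setting, unless another is named: electronic energy with zero-point energy, ωB97M-V/def2-TZVP//B3LYP-D3(BJ)/def2-SVP, the gas phase, with a barrier measured from the separated molecules. Frontier orbitals of the pair: the gap from the HOMO of partner A to the LUMO of partner B at B3LYP-D3(BJ)/def2-SVP, 3.0 eV, is smaller than the gap from the HOMO of partner B to the LUMO of partner A at B3LYP-D3(BJ)/def2-SVP, 6.2 eV. What does reaching the saddle-point shape cost each molecule? The electronic distortion energy of partner A at B3LYP-D3(BJ)/def2-SVP in the gas phase, 13.6 kcal/mol, is larger than that of partner B, 10.5 kcal/mol. The 13.6 kcal/mol of electronic energy to distort partner A, the 10.5 kcal/mol of electronic energy to distort partner B and the electronic interaction energy of -21.4 kcal/mol between them add up to the barrier of 2.7 kcal/mol in electronic energy above the separated molecules at B3LYP-D3(BJ)/def2-SVP in the gas phase. Does a continuum medium change this barrier? Going from the gas phase to the SMD (solvation model based on density) continuum model of toluene at B3LYP-D3(BJ)/def2-SVP, in electronic energy, moves the barrier, counted from the separated molecules, by 0.2 kcal/mol: the two values count as about the same. Going from the gas phase to the SMD (solvation model based on density) continuum model of acetonitrile at B3LYP-D3(BJ)/def2-SVP, in electronic energy, moves the barrier, counted from the separated molecules, by 0.2 kcal/mol: the two values count as about the same. Over the whole step, from separate molecules to the ring, the calculation arrives at a reaction energy of -39.0 kcal/mol at ωB97M-V/def2-TZVP//B3LYP-D3(BJ)/def2-SVP in the gas phase, in electronic energy with zero-point energy, between the separate, relaxed molecules of the two sides.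

Last comes the height of the barrier, the number I wanted from the start. The barrier in electronic energy with zero-point energy above the separated molecules in the gas phase, always with the saddle point and the minima on both sides as optimised at B3LYP-D3(BJ)/def2-SVP, comes to 4.6 kcal/mol at B3LYP-D3(BJ)/def2-SVP, 3.6 kcal/mol at B3LYP-D3(BJ)/6-31G(d), 12.6 kcal/mol at M06-2X/def2-TZVP, 13.3 kcal/mol at ωB97X-D/def2-TZVP and 13.7 kcal/mol at ωB97M-V/def2-TZVP. The blind forecast of 12.5 kcal/mol for the barrier in electronic energy with zero-point energy above the separated molecules at ωB97M-V/def2-TZVP//B3LYP-D3(BJ)/def2-SVP in the gas phase lies 1.2 kcal/mol under the calculated value and counts as a hit.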